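`C1CC1[N+:3](=[CH2:2])[O-:5].C[CH:9]=[S:4]`

Let us start with the ring of atoms in which the bonds change: C2, N3, O5, C9 and S4, five atoms that we can walk around on the board. Here is the reaction as drawn: `C1CC1[N+:3](=[CH2:2])[O-:5].C[CH:9]=[S:4]>>C[C@@H:9]1[O:5][N:3](C2CC2)[CH2:2][S:4]1`. As drawn, from left to right, this step is a 1,3-dipolar cycloaddition of a nitrone to a thiocarbonyl group.

Take the left side atom by atom. In the nitrone, N3 carries a cyclopropyl group and the formal positive charge. It is double bonded to the methylene carbon C2 and single bonded to O5, which carries the formal negative charge. In the thiocarbonyl partner, C9 bears a methyl group and a hydrogen and is double bonded to S4.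

Now the right side. C2 is bonded to S4, and O5 is bonded to C9. Going around, we read C9, O5, N3, C2, S4 and back to C9, so a ring of five atoms closes, and the cyclopropyl group stays on N3. The methyl group stays on C9, which is now a stereocentre. No formal charges are drawn here.

So two bonds form, C2-S4 and O5-C9. In the drawing, C2-N3 drops to a single bond, and S4-C9 drops to a single bond. N3-O5 is drawn single on both sides. The shape of the transition state is endo: the methyl group on C9 points to the side of N3.

To follow these atoms along the path, we fix two conventions on the board. Energies are given in electronic energy at B3LYP-D3(BJ)/def2-SVP in the gas phase, unless something else is named, and a barrier is counted from the complex of the two partners. The bond orders are of Wiberg's kind, in the IAO basis.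

We look at the pairs C2-S4 and O5-C9: 1% into the stretch of the path in which the bonds change, the electronic energy at B3LYP-D3(BJ)/def2-SVP in the gas phase stands at 0.3 kcal/mol above the complex of the two partners; C2-S4 is 2.93 Å long (bond order 0.10), O5-C9 is 2.37 Å long (0.15).

Where does the transition state lie? The transition state comes at 37% of the stretch of the path in which the bonds change.

How far have the forming bonds changed there? The two forming bonds have made 30% of their change in bond order at the transition state, on average: by that measure (under 40% early, over 60% late) it is early; where it lies on the way, in per cent of the stretch, is another measure.

How high does this saddle point stand? The calculation finds a barrier of 1.8 kcal/mol in electronic energy above the complex of the two partners at B3LYP-D3(BJ)/def2-SVP in the gas phase. Beside it stands a barrier of 3.3 kcal/mol in electronic energy above the complex of the two partners at ωB97M-V/def2-TZVP//B3LYP-D3(BJ)/def2-SVP in the gas phase.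

The path has a single stage.

Now we look again at the pairs C2-S4 and O5-C9: 52% into the stretch of the path in which the bonds change, the electronic energy at B3LYP-D3(BJ)/def2-SVP in the gas phase stands at 0.8 kcal/mol above the complex of the two partners; C2-S4 is 2.47 Å long (bond order 0.43), O5-C9 is 1.83 Å long (0.56).

At 52% of that stretch the path is not yet at its end: the energy there lies 19.1 kcal/mol above the minimum at the product end of the path. In the calculation the step has a reaction energy in electronic energy between the minima at the two ends of the path at B3LYP-D3(BJ)/def2-SVP in the gas phase that comes to -18.3 kcal/mol.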